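Notes to self, starting with the groups at the reacting atoms, straight off the drawing: `O=[N+]([O-])c1cccc([CH2:1][C:4][Cl:5])c1>>O=[N+]([O-])c1cccc(/[CH:1]=[CH:4]\[Cl:5])c1`. The step drawn here, read from left to right, is a 1,2-shift of hydrogen in a singlet carbene.

Left side first. This molecule is a carbene, and the carbene carbon C4 carries two groups: Cl5 and the methylene carbon C1. C1 holds two hydrogens, the named H1 and an unlabelled one, and its remaining bond goes to a benzene ring. The ring has a nitro group meta to the side chain; the nitrogen of that group carries a formal plus charge and one of its oxygens a formal minus charge.

Right side now. This molecule is a chloroalkene and an isomer of the carbene, with the same atoms connected differently. C1 bears the ring and one hydrogen, and C4 bears Cl5 and the former H1. The drawing puts the ring and Cl5 cis across the double bond.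

New on the product side: the H1-C4 bond. Gone from it: the H1-C1 bond. H1 passes from C1 to the neighbouring carbon C4. C1-C4, drawn single on the left, rises to a double bond.

The energies are electronic, in the gas phase; by reaction energy is meant the difference between the reactant and the product, each at its lowest located minimum; both levels are run on one set of geometries, from B3LYP-D3(BJ)/def2-SVP. For this step the calculation gives a reaction energy of -64.5 kcal/mol at B3LYP-D3(BJ)/def2-SVP and of -59.2 kcal/mol at ωB97M-V/def2-TZVP: a shift of +5.3 kcal/mol. For this class (117 counted steps), shifts run from +2.6 kcal/mol to +5.4 kcal/mol in eight cases of ten, with a median of +3.7 kcal/mol; among those counted, this step lies inside that span. On a further step of the class, the class's rule gives that step's reaction energy at ωB97M-V/def2-TZVP as the one at B3LYP-D3(BJ)/def2-SVP plus 3.7 kcal/mol, usually to within 1.7 kcal/mol (how far that span reaches from its median); it is the shift's spread that the margin measures: how near either level comes to the true value is another matter. Applied to this step, the rule turns -64.5 kcal/mol into -60.8 kcal/mol (plus 3.7 kcal/mol); the value computed at ωB97M-V/def2-TZVP is -59.2 kcal/mol; the difference, 1.6 kcal/mol, is inside the margin.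

How often such an estimate holds was counted on some computed cases of the class; for further cases it may hold less often.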